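`Cl[C:2]#[N+:8][O-:1].c1coc([C:3]2=[CH:6]CCCC2)n1`

The bonds of this step change inside a ring of five atoms: C2, N8 and O1 from one reactant, C3 and C6 from the other. The reaction as drawn is `Cl[C:2]#[N+:8][O-:1].c1coc([C:3]2=[CH:6]CCCC2)n1>>Cl[C:2]1=[N:8][O:1][C@H:6]2CCCC[C@@:3]12c1ncco1`. The step drawn here, read from left to right, is a 1,3-dipolar cycloaddition of a nitrile oxide to an alkene.

In `Cl[C:2]#[N+:8][O-:1]` a chlorine stands on C2, C2 is joined to N8 by a triple bond, and N8 carries O1; the formal charges are plus on N8 and minus on O1. In `c1coc([C:3]2=[CH:6]CCCC2)n1` the carbon-carbon double bond of a cyclohexene runs from C3 to C6. C3 bears an oxazole ring, joined through the ring carbon that lies between its oxygen and its nitrogen, and C6 bears one hydrogen.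

The drawing states what has to change. Two bonds form, C2-C3 and O1-C6. The double bond C3-C6 drops to a single bond, and C2-N8, triple on the left, stands as a double bond on the right. The new ring of five atoms is fused to the carbocycle along C3-C6. The chlorine stays on C2 and the oxazole ring stays on C3, which in the product is bonded to four carbons. Both C3 and C6 are drawn there with a defined configuration. What the drawing leaves open is the height of the barrier and the place of the transition state on the path.

From here on, unless the sentence names something else, read every energy as electronic energy at B3LYP-D3(BJ)/def2-SVP in the gas phase and every barrier as measured from the complex of the two partners. For the bonds, bond orders are Wiberg bond orders in the IAO basis.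

Take the atom pairs C2-C3 and O1-C6: 26% into the stretch of the path in which the bonds change, the electronic energy at B3LYP-D3(BJ)/def2-SVP in the gas phase stands at 12.9 kcal/mol above the complex of the two partners; C2-C3 is 2.31 Å long (bond order 0.21), O1-C6 is 2.36 Å long (0.19).

Where does the transition state lie? The transition state is reached at 30% of the stretch of the path in which the bonds change. How high is the barrier? The calculation gives a barrier of 13.1 kcal/mol in electronic energy above the complex of the two partners at B3LYP-D3(BJ)/def2-SVP in the gas phase, beside a barrier of 16.2 kcal/mol in electronic energy above the complex of the two partners at ωB97M-V/def2-TZVP//B3LYP-D3(BJ)/def2-SVP in the gas phase. How far have the two forming bonds come at that saddle point? Early or late is judged here by the bond orders: on average the two forming bonds have come 26% of their way at the transition state (early under 40%, late over 60%), which makes it early; the place on the way, in per cent of the stretch, is a second measure. Along the path the bonds change in one stage.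

Now the pairs C2-C3 and O1-C6 once more: 96% into the stretch of the path in which the bonds change, the electronic energy at B3LYP-D3(BJ)/def2-SVP in the gas phase stands at 27.5 kcal/mol below the complex of the two partners; C2-C3 is 1.59 Å long (bond order 0.91), O1-C6 is 1.63 Å long (0.83).

The path goes on beyond the point at 96% of that stretch: the energy there is still 11.2 kcal/mol above the minimum at the product end of the path. The step has a reaction energy of -38.7 kcal/mol in electronic energy between the minima at the two ends of the path at B3LYP-D3(BJ)/def2-SVP in the gas phase. On the same geometries the more reliable ωB97M-V/def2-TZVP gives this step a reaction energy of -49.4 kcal/mol.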